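Start with what you can read off the drawing: `ClC(Cl)(Cl)[C:3]([O:8][C@H:2](C1CCC1)[CH:9]=[CH2:5])=[NH:6]>>ClC(Cl)(Cl)[C:3](=[O:8])[NH:6][CH2:5]/[CH:9]=[CH:2]\C1CCC1`. On the left, C3 carries a trichloromethyl group, is double-bonded to N6 and is single-bonded to O8. O8 leads on to C2, which bears a hydrogen and a cyclobutyl ring. C2 is joined to C9, and C9 is double-bonded to the terminal carbon C5.

Which bonds change? N6-C5 forms and O8-C2 breaks, while C3-O8 rises to a double bond and N6-C3 drops to a single bond. On the other side of the array, C2-C9 rises to a double bond and C9-C5 drops to a single bond. As drawn, from left to right, this step is a [3,3]-sigmatropic rearrangement of an allylic imidate to an amide (the Overman type). The reacting atoms form a ring of six atoms, and its shape at the saddle point is a chair.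

How high should the barrier be? The forecaster reasoned that no charges would separate. It reasoned that the barrier would depend on how well the chair can be reached and on the partial loss of both pi bonds. It judged that the trichloromethyl group would neither greatly speed nor strongly hinder the shift. It expected the cyclobutyl group on C2 to raise the barrier somewhat.

And the energy of the reaction? The forecaster reasoned that exchanging a carbon-nitrogen double bond and a carbon-oxygen single bond for a carbon-oxygen double bond and a carbon-nitrogen single bond would pay. It thought that the amide group would add further stabilization. The forecaster expected the internal alkene to help and the cis geometry to cost a little back.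

Now you need a convention. Unless something else is named, an energy here is an electronic energy at ωB97M-V/def2-TZVP on geometries from B3LYP-D3(BJ)/def2-SVP in the gas phase and a barrier is counted from the reactant at its lowest located minimum. The calculation assigns this step a barrier that comes to 36.5 kcal/mol above the reactant at its lowest located minimum, in electronic energy at ωB97M-V/def2-TZVP//B3LYP-D3(BJ)/def2-SVP in the gas phase. The blind forecast of 30.0 kcal/mol for the barrier in electronic energy above the reactant at its lowest located minimum at ωB97M-V/def2-TZVP//B3LYP-D3(BJ)/def2-SVP in the gas phase turned out 6.5 kcal/mol too low.

What happens as you go beyond the bare electronic energy? Bring in zero-point energy and you reach a barrier that comes to 35.4 kcal/mol above the reactant at its lowest located minimum, in electronic energy with zero-point energy at ωB97M-V/def2-TZVP//B3LYP-D3(BJ)/def2-SVP in the gas phase. Enthalpy comes next, with a barrier that comes to 35.0 kcal/mol above the reactant at its lowest located minimum, in enthalpy at ωB97M-V/def2-TZVP//B3LYP-D3(BJ)/def2-SVP in the gas phase. Free energy brings a barrier that comes to 37.0 kcal/mol above the reactant at its lowest located minimum, in free energy (harmonic, 1 atm) at ωB97M-V/def2-TZVP//B3LYP-D3(BJ)/def2-SVP in the gas phase. The treatment of the low modes then gives a barrier that comes to 36.2 kcal/mol above the reactant at its lowest located minimum, in free energy (low modes after Grimme, 1 atm) at ωB97M-V/def2-TZVP//B3LYP-D3(BJ)/def2-SVP in the gas phase.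

What is a standard state? It is the reference concentration at which the free energy of a dissolved species is quoted. Switch it and the harmonic free energy appears as a barrier that comes to 37.0 kcal/mol above the reactant at its lowest located minimum, in free energy (harmonic, 1 M) at ωB97M-V/def2-TZVP//B3LYP-D3(BJ)/def2-SVP in the gas phase.

Now keep the geometries and change the method. The barrier in electronic energy above the reactant at its lowest located minimum in the gas phase, always with the saddle point and the minima on both sides as optimised at B3LYP-D3(BJ)/def2-SVP, comes to 30.2 kcal/mol at B3LYP-D3(BJ)/def2-SVP, 37.1 kcal/mol at M06-2X/6-311+G(d,p), 37.9 kcal/mol at M06-2X/6-31G(d), 35.3 kcal/mol at ωB97X-D/6-311+G(d,p) and 36.5 kcal/mol at ωB97M-V/def2-TZVP. What does one such change amount to? Going from B3LYP-D3(BJ)/def2-SVP to M06-2X/6-311+G(d,p)//B3LYP-D3(BJ)/def2-SVP, in electronic energy in the gas phase, raises the barrier, counted from the reactant at its lowest located minimum, by 6.9 kcal/mol.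

What is left? At B3LYP-D3(BJ)/def2-SVP, in electronic energy, the SMD (solvation model based on density) continuum model of acetonitrile in place of the gas phase lowers the barrier, counted from the reactant at its lowest located minimum, by 2.8 kcal/mol. At B3LYP-D3(BJ)/def2-SVP, in electronic energy, the SMD (solvation model based on density) continuum model of toluene in place of the gas phase lowers the barrier, counted from the reactant at its lowest located minimum, by 1.4 kcal/mol.

Where does the step lead? You get a reaction energy that comes to -14.3 kcal/mol between the minima at the two ends of the path, in electronic energy at ωB97M-V/def2-TZVP//B3LYP-D3(BJ)/def2-SVP in the gas phase. The blind forecast of -16.0 kcal/mol for the reaction energy in electronic energy between the reactant and the product, each at its lowest located minimum at ωB97M-V/def2-TZVP//B3LYP-D3(BJ)/def2-SVP in the gas phase turned out 2.2 kcal/mol too low.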